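The five-membered ring of `Cc1ccc(-[c:5]2[n:3][n:7](C3CC3)[c:8](=O)[o:4]2)cc1` carries a tolyl group on C5, a cyclopropyl group on N7 and an exocyclic oxygen on C8, while O4 lies between C5 and C8, and N3 lies between C5 and N7. The reaction as drawn is `Cc1ccc(-[c:5]2[n:3][n:7](C3CC3)[c:8](=O)[o:4]2)cc1>>Cc1ccc([C:5]#[N+:3][N-:7]C2CC2)cc1.O=[C:8]=[O:4]`. Two bonds of the ring break, C5-O4 and N7-C8. On the right stands `Cc1ccc([C:5]#[N+:3][N-:7]C2CC2)cc1`, with C5 triple-bonded to N3, a formal positive charge on N3 and a formal negative charge on N7. The tolyl group stays on C5 and the cyclopropyl group on N7. Beside that molecule stands `O=[C:8]=[O:4]`, built from C8, O4 and the exocyclic oxygen. The step drawn here, read from left to right, is a loss of carbon dioxide from a 1,3,4-oxadiazol-2(3H)-one to a nitrile imine.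

What has to be known before a barrier for this step can be quoted? The structures behind it, to begin with. The saddle point and the minima on both sides were optimised at B3LYP-D3(BJ)/def2-SVP, and every other level named here is a single point on those geometries. Here the level is B3LYP-D3(BJ)/def2-SVP in the gas phase, energies are told in electronic energy and a barrier is measured from the reactant at its lowest located minimum, save where something else is named.

How high is the saddle point on that footing? The calculation gives a barrier that comes to 54.6 kcal/mol in electronic energy above the reactant at its lowest located minimum at B3LYP-D3(BJ)/def2-SVP in the gas phase. And what separates the two sides? For that, the step carries a reaction energy that comes to 48.3 kcal/mol in electronic energy between the separate, relaxed molecules of the two sides at B3LYP-D3(BJ)/def2-SVP in the gas phase.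

Now a second basis set with the same functional: what does B3LYP-D3(BJ)/def2-TZVP report? On the same geometries the answer is a barrier that comes to 51.3 kcal/mol in electronic energy above the reactant at its lowest located minimum at B3LYP-D3(BJ)/def2-TZVP//B3LYP-D3(BJ)/def2-SVP in the gas phase, and beside it stands a reaction energy that comes to 40.6 kcal/mol in electronic energy between the separate, relaxed molecules of the two sides at B3LYP-D3(BJ)/def2-TZVP//B3LYP-D3(BJ)/def2-SVP in the gas phase. How large is the shift, and in which direction? With B3LYP-D3(BJ)/def2-SVP as the reference, B3LYP-D3(BJ)/def2-TZVP//B3LYP-D3(BJ)/def2-SVP gives a barrier, counted from the reactant at its lowest located minimum, that is 3.3 kcal/mol lower, in electronic energy in the gas phase.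

The next question concerns another functional. What comes from M06-2X/6-311+G(d,p)? On those geometries the answer is a barrier that comes to 58.3 kcal/mol in electronic energy above the reactant at its lowest located minimum at M06-2X/6-311+G(d,p)//B3LYP-D3(BJ)/def2-SVP in the gas phase, together with a reaction energy that comes to 50.5 kcal/mol in electronic energy between the separate, relaxed molecules of the two sides at M06-2X/6-311+G(d,p)//B3LYP-D3(BJ)/def2-SVP in the gas phase. With B3LYP-D3(BJ)/def2-SVP as the reference, M06-2X/6-311+G(d,p)//B3LYP-D3(BJ)/def2-SVP gives a barrier, counted from the reactant at its lowest located minimum, that is 3.7 kcal/mol higher, in electronic energy in the gas phase.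

Now a second basis set with this functional: what does M06-2X/def2-TZVP report? The answer on the same geometries is a barrier that comes to 59.2 kcal/mol in electronic energy above the reactant at its lowest located minimum at M06-2X/def2-TZVP//B3LYP-D3(BJ)/def2-SVP in the gas phase, and the two sides stand at a reaction energy that comes to 50.3 kcal/mol in electronic energy between the separate, relaxed molecules of the two sides at M06-2X/def2-TZVP//B3LYP-D3(BJ)/def2-SVP in the gas phase. With B3LYP-D3(BJ)/def2-SVP as the reference, M06-2X/def2-TZVP//B3LYP-D3(BJ)/def2-SVP gives a barrier, counted from the reactant at its lowest located minimum, that is 4.6 kcal/mol higher, in electronic energy in the gas phase.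

Two functionals remain to be asked. What does PBE0-D3(BJ)/def2-TZVP report for the same geometries? Its answer is a barrier that comes to 58.9 kcal/mol in electronic energy above the reactant at its lowest located minimum at PBE0-D3(BJ)/def2-TZVP//B3LYP-D3(BJ)/def2-SVP in the gas phase, with a reaction energy that comes to 50.5 kcal/mol in electronic energy between the separate, relaxed molecules of the two sides at PBE0-D3(BJ)/def2-TZVP//B3LYP-D3(BJ)/def2-SVP in the gas phase. With B3LYP-D3(BJ)/def2-SVP as the reference, PBE0-D3(BJ)/def2-TZVP//B3LYP-D3(BJ)/def2-SVP gives a barrier, counted from the reactant at its lowest located minimum, that is 4.3 kcal/mol higher, in electronic energy in the gas phase.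

And the remaining level, ωB97X-D/def2-SVP, which shares its basis set with the level of the geometry? There the step has a barrier that comes to 61.9 kcal/mol in electronic energy above the reactant at its lowest located minimum at ωB97X-D/def2-SVP//B3LYP-D3(BJ)/def2-SVP in the gas phase, and the two sides stand at a reaction energy that comes to 55.1 kcal/mol in electronic energy between the separate, relaxed molecules of the two sides at ωB97X-D/def2-SVP//B3LYP-D3(BJ)/def2-SVP in the gas phase. With B3LYP-D3(BJ)/def2-SVP as the reference, ωB97X-D/def2-SVP//B3LYP-D3(BJ)/def2-SVP gives a barrier, counted from the reactant at its lowest located minimum, that is 7.3 kcal/mol higher, in electronic energy in the gas phase.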